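`CC(C)(C)O[C:8]([O:2][CH2:6][CH:3]=[CH2:1])=[CH2:9]`

The ring of atoms in which the bonds change has six members at the saddle point, a boat: C9, C8, O2, C6, C3 and C1 of `CC(C)(C)O[C:8]([O:2][CH2:6][CH:3]=[CH2:1])=[CH2:9]>>CC(C)(C)O[C:8](=[O:2])[CH2:9][CH2:1][CH:3]=[CH2:6]`. As drawn, from left to right, this step is a Claisen-type [3,3]-sigmatropic rearrangement of an allyl vinyl or allyl aryl ether, sulfide or amine. In the reactant, `[CH2:1]=[CH:3][CH2:6][O:2][C:8](=[CH2:9])OC(C)(C)C`, C8 bears the tert-butoxy oxygen and O2, and it is double-bonded to C9, a terminal methylene carbon. O2 is also joined to the allyl group: C6 is its methylene carbon, C3 its inner carbon with one hydrogen, and C1 its terminal methylene carbon, double-bonded to C3. The tert-butoxy group on C8 is the one substituent on these six atoms. C9-C1 forms and O2-C6 breaks. C8-O2 rises to a double bond and C6-C3 rises to a double bond, while C9-C8 drops to a single bond and C3-C1 drops to a single bond. In the product, `[CH2:6]=[CH:3][CH2:1][CH2:9][C:8](=[O:2])OC(C)(C)C`, a tert-butyl ester, O2 is the carbonyl oxygen on C8, C9 and C1 are adjacent methylene carbons, and C6 is a new terminal methylene carbon. One level throughout, B3LYP-D3(BJ)/def2-SVP, gas phase, geometries and harmonic frequencies included; in this class one molecule passes through the saddle point; each barrier is taken from the reactant at its lowest located minimum. Zero-point energy is what a molecule's vibrations keep at absolute zero; a barrier takes in its change from starting point to saddle point. For this step the calculation gives 22.5 kcal/mol in electronic energy and 21.3 kcal/mol with zero-point energy: its correction is -1.2 kcal/mol. 2,211 of this class's steps give a median correction of -1.4 kcal/mol; their middle four fifths span -1.8 kcal/mol to -0.9 kcal/mol; the step told here lies inside that range. With 1.4 kcal/mol taken off, the electronic barrier met the barrier with zero-point energy within 0.5 kcal/mol in at least four of five counted steps; the same serves for a further step of the class. Here: 21.1 kcal/mol with the median correction, 21.3 kcal/mol by the calculation: 0.2 kcal/mol apart, inside the margin.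

How often such an estimate holds was counted on some computed cases of the class; for further cases it may hold less often.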